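Start with what you can read off the drawing. The nitrile imine `Cl[C:9]#[N+:5][N-:1]c1ccccc1` is a short chain: a chlorine on C9, a triple bond from C9 to N5, then N1, which carries a phenyl ring. The formal plus charge stands on N5 and the formal minus charge on N1. Its partner, the alkyne `c1ccc([C:3]#[CH:4])nc1`, has a triple bond between C3 and C4. C3 carries a pyridine ring, joined through the ring carbon next to the ring nitrogen, and C4 carries one hydrogen. Here is the step as drawn: `Cl[C:9]#[N+:5][N-:1]c1ccccc1.c1ccc([C:3]#[CH:4])nc1>>Cl[c:9]1[n:5][n:1](-c2ccccc2)[c:3](-c2ccccn2)[cH:4]1`. The step drawn here, read from left to right, is a 1,3-dipolar cycloaddition of a nitrile imine to an alkyne.

Now read the right-hand side with me. Two bonds form, C9-C4 and N1-C3. The ring in the drawn product has five members, and you can name them: C9, N5, N1, C3 and C4. Each group stays on its atom: the chlorine on C9, the phenyl ring on N1, the pyridine ring on C3, the hydrogen on C4. N5 carries no group at all. Notice how the two partners are joined: the carbon with the pyridine ring is bonded to the nitrogen with the phenyl ring, and the chlorine-bearing C9 is bonded to the hydrogen-bearing C4. No atom of the drawn product has a formal charge.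

You know which atoms to watch, and you need two conventions to follow them. Barriers are counted from the complex of the two partners; unless something else is named they are given in electronic energy, in the gas phase, at B3LYP-D3(BJ)/def2-SVP. For the atoms and bonds, the charges are IAO charges and the bond orders are of Wiberg's kind, in the IAO basis.

Where does the transition state lie? The transition state lies at 14% of the stretch of the path in which the bonds change. Judged by how far the bond changes have come at the transition state, 11% on average (under 40% early, over 60% late), the transition state is early; the per cent of the stretch says where it lies on the way, which is another measure. How high does it stand? The calculation finds a barrier of 5.6 kcal/mol in electronic energy above the complex of the two partners at B3LYP-D3(BJ)/def2-SVP in the gas phase. Right beside it stands a barrier of 9.1 kcal/mol in electronic energy above the complex of the two partners at ωB97M-V/def2-TZVP//B3LYP-D3(BJ)/def2-SVP in the gas phase.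

Now look at the distance between C9 and C4, and at the one between N1 and C3. 24% into the stretch of the path in which the bonds change, the electronic energy at B3LYP-D3(BJ)/def2-SVP in the gas phase stands at 4.2 kcal/mol above the complex of the two partners; C9-C4 is 2.13 Å long (bond order 0.38), N1-C3 is 2.64 Å long (0.16).

Do the two new bonds change together or one after the other? Along the path N1-C3 lags behind C9-C4. C9-C4 has made half of its change by 37% of the stretch of the path in which the bonds change, and N1-C3 has made half of its change by 67% of that stretch. The path has a single stage.

Return to C9-C4 and N1-C3. 99% into the stretch of the path in which the bonds change, the electronic energy at B3LYP-D3(BJ)/def2-SVP in the gas phase stands at 83.4 kcal/mol below the complex of the two partners; C9-C4 is 1.45 Å long (bond order 1.24), N1-C3 is 1.42 Å long (1.16).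

Note that the point at 99% of that stretch is not the path's end: its energy stands 21.7 kcal/mol above the minimum at the product end of the path. The calculation gives a reaction energy of -105.1 kcal/mol in electronic energy between the minima at the two ends of the path at B3LYP-D3(BJ)/def2-SVP in the gas phase.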